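Two bonds to make in `O=[C:7]=[C:4](Cl)Cl.CC(C)(Cl)[C:5]#[CH:3]>>CC(C)(Cl)[C:5]1=[CH:3][C:4](Cl)(Cl)[C:7]1=O`: C4-C3 and C7-C5. Nothing is drawn as breaking outright, but C4-C7 drops to a single bond and C5-C3 goes from triple to double. C4 keeps its two chlorines, C7 keeps its oxygen, and C5 keeps the side carbon with its two methyl groups and its chlorine. The product is a four-membered carbon ring with one carbon-carbon double bond in it. As drawn, from left to right, this step is a [2+2] cycloaddition of a ketene with an alkyne to a cyclobutenone.

Questions for my later self: how high is the climb to the saddle point, and what exactly do I mean when I call a number the barrier? How far apart do the kinds of energy put this one saddle point? And how far apart do the levels and the media put it?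

Reference point for these notes: here the level is ωB97M-V/def2-TZVP//B3LYP-D3(BJ)/def2-SVP in the gas phase, energies are told in electronic energy and a barrier is measured from the separated molecules, save where something else is named. From that base the saddle point stands at a barrier that comes to 17.8 kcal/mol above the separated molecules, in electronic energy at ωB97M-V/def2-TZVP//B3LYP-D3(BJ)/def2-SVP in the gas phase.

Now the kinds of energy, one rung at a time. The first rung brings a barrier that comes to 18.0 kcal/mol above the separated molecules, in electronic energy with zero-point energy at ωB97M-V/def2-TZVP//B3LYP-D3(BJ)/def2-SVP in the gas phase. Worth writing down once: the enthalpy of activation is the enthalpy difference between the saddle point and the separated reactants, made up of the electronic energy, the zero-point energy, the thermal terms and the pressure-volume term. That rung brings a barrier that comes to 17.7 kcal/mol above the separated molecules, in enthalpy at ωB97M-V/def2-TZVP//B3LYP-D3(BJ)/def2-SVP in the gas phase. The next rung brings a barrier that comes to 30.6 kcal/mol above the separated molecules, in free energy (harmonic, 1 atm) at ωB97M-V/def2-TZVP//B3LYP-D3(BJ)/def2-SVP in the gas phase. A separate treatment of the low modes brings a barrier that comes to 31.6 kcal/mol above the separated molecules, in free energy (low modes after Grimme, 1 atm) at ωB97M-V/def2-TZVP//B3LYP-D3(BJ)/def2-SVP in the gas phase. The change of standard state closes the ladder: the harmonic value turns into a barrier that comes to 28.7 kcal/mol above the separated molecules, in free energy (harmonic, 1 M) at ωB97M-V/def2-TZVP//B3LYP-D3(BJ)/def2-SVP in the gas phase, and the low-mode value turns into a barrier that comes to 29.7 kcal/mol above the separated molecules, in free energy (low modes after Grimme, 1 M) at ωB97M-V/def2-TZVP//B3LYP-D3(BJ)/def2-SVP in the gas phase.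

Next the geometries stay put and only the single-point level changes. On the geometries optimised at B3LYP-D3(BJ)/def2-SVP, the saddle point's and those of the minima on both sides, the barrier in electronic energy above the separated molecules in the gas phase comes to 11.0 kcal/mol at B3LYP-D3(BJ)/def2-SVP, 18.1 kcal/mol at M06-2X/def2-TZVP, 11.2 kcal/mol at PBE0-D3(BJ)/def2-TZVP, 15.1 kcal/mol at ωB97X-D/def2-SVP and 17.8 kcal/mol at ωB97M-V/def2-TZVP. Each of these also deserves a line of its own against the level of those geometries. Taking them in turn, set against B3LYP-D3(BJ)/def2-SVP, M06-2X/def2-TZVP//B3LYP-D3(BJ)/def2-SVP raises the barrier, counted from the separated molecules, by 7.1 kcal/mol; both barriers are in electronic energy in the gas phase. Then, set against B3LYP-D3(BJ)/def2-SVP, PBE0-D3(BJ)/def2-TZVP//B3LYP-D3(BJ)/def2-SVP moves the barrier, counted from the separated molecules, by 0.2 kcal/mol: the two values count as about the same; both barriers are in electronic energy in the gas phase. And for the last one, set against B3LYP-D3(BJ)/def2-SVP, ωB97X-D/def2-SVP//B3LYP-D3(BJ)/def2-SVP raises the barrier, counted from the separated molecules, by 4.1 kcal/mol; both barriers are in electronic energy in the gas phase.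

Solvent goes last, with two continuum models for each of two solvents. The barrier, counted from the separated molecules, falls by 1.7 kcal/mol on the way from the gas phase into a conductor-like polarizable continuum model of acetonitrile, at B3LYP-D3(BJ)/def2-SVP, in electronic energy, and the barrier, counted from the separated molecules, falls by 2.3 kcal/mol on the way from the gas phase into the SMD (solvation model based on density) continuum model of acetonitrile, at B3LYP-D3(BJ)/def2-SVP, in electronic energy. For the other solvent, the barrier, counted from the separated molecules, moves by 0.9 kcal/mol on the way from the gas phase into a conductor-like polarizable continuum model of toluene, at B3LYP-D3(BJ)/def2-SVP, in electronic energy: the two values count as about the same. Its second model completes the set: the barrier, counted from the separated molecules, moves by 1.0 kcal/mol on the way from the gas phase into the SMD (solvation model based on density) continuum model of toluene, at B3LYP-D3(BJ)/def2-SVP, in electronic energy: the two values count as about the same.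

Where does the step lead?

The step ends with a -54.2 kcal/mol reaction energy between the minima at the two ends of the path, in electronic energy at ωB97M-V/def2-TZVP//B3LYP-D3(BJ)/def2-SVP in the gas phase.

The calculation also gives a -53.5 kcal/mol reaction energy between the minima at the two ends of the path, in electronic energy at B3LYP-D3(BJ)/def2-SVP in the gas phase.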